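`C[C:7]1(C)[O:6][N:9]1C=O`

Bonds to keep an eye on: C7-O6 breaks, and C7-N9, drawn single in the reactant, rises to a double bond in the product. Nothing new forms between atoms that were apart.

The reactant `C[C:7]1(C)[O:6][N:9]1C=O` is a three-membered ring made of C7, O6 and N9. C7 carries two methyl groups, N9 carries the formyl group. In the product `C[C:7](C)=[N+:9](C=O)[O-:6]` the ring is gone. O6 stays on N9 and now has the formal negative charge, N9 has the formal positive charge, and C7 keeps its two methyl groups while being doubly bonded to N9. So this is a ring opening within a single molecule, written in full as `C[C:7]1(C)[O:6][N:9]1C=O>>C[C:7](C)=[N+:9](C=O)[O-:6]`. The N9 to O6 link and the formyl group are drawn alike on both sides.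

Note on how the numbers were made: the saddle point and the two minima beside it were optimised at B3LYP-D3(BJ)/def2-SVP, and every other level below is a single point on those structures.

Questions for myself. How high is the barrier for opening the ring at the level of the geometries? What does each of the other three levels do to that number? And where does the product end of the path lie relative to the reactant end at each level?

Convention before any energy: the level is B3LYP-D3(BJ)/def2-SVP in the gas phase and the energies are given in electronic energy, unless something else is named; a barrier is counted from the minimum at the reactant end of the path.

Shifts come before absolute values. Leaving out the dispersion term in the name while keeping the basis set: going from B3LYP-D3(BJ)/def2-SVP to B3LYP/def2-SVP//B3LYP-D3(BJ)/def2-SVP, in electronic energy in the gas phase, moves the barrier, counted from the minimum at the reactant end of the path, by 0.3 kcal/mol, which counts as about the same. Next level in my list: going from B3LYP-D3(BJ)/def2-SVP to M06-2X/def2-TZVP//B3LYP-D3(BJ)/def2-SVP, in electronic energy in the gas phase, raises the barrier, counted from the minimum at the reactant end of the path, by 8.5 kcal/mol. Then the remaining one: going from B3LYP-D3(BJ)/def2-SVP to ωB97M-V/def2-TZVP//B3LYP-D3(BJ)/def2-SVP, in electronic energy in the gas phase, raises the barrier, counted from the minimum at the reactant end of the path, by 5.8 kcal/mol.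

Now the barriers themselves, same order of levels: on the geometries optimised at B3LYP-D3(BJ)/def2-SVP, the saddle point's and those of the minima on both sides, the barrier in electronic energy above the minimum at the reactant end of the path in the gas phase comes to 30.8 kcal/mol at B3LYP-D3(BJ)/def2-SVP, 31.2 kcal/mol at B3LYP/def2-SVP, 39.3 kcal/mol at M06-2X/def2-TZVP and 36.6 kcal/mol at ωB97M-V/def2-TZVP.

Reaction energies get a paragraph of their own. The level of the geometries yields a reaction energy of -5.4 kcal/mol in electronic energy between the minima at the two ends of the path at B3LYP-D3(BJ)/def2-SVP in the gas phase. The single point next in line has a reaction energy of -5.0 kcal/mol in electronic energy between the minima at the two ends of the path at B3LYP/def2-SVP//B3LYP-D3(BJ)/def2-SVP in the gas phase. After that comes a reaction energy of 1.2 kcal/mol in electronic energy between the minima at the two ends of the path at M06-2X/def2-TZVP//B3LYP-D3(BJ)/def2-SVP in the gas phase. The list closes with a reaction energy of 1.0 kcal/mol in electronic energy between the minima at the two ends of the path at ωB97M-V/def2-TZVP//B3LYP-D3(BJ)/def2-SVP in the gas phase.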